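`O=[C:11]1[O:10][C@@H:5]2[CH:9]=[CH:1][C@@:4]1(C(F)(F)F)[C:3](CO)=[CH:2]2`

The trifluoromethyl group sits on C4 and the hydroxymethyl group on its neighbour C3 in `O=[C:11]1[O:10][C@@H:5]2[CH:9]=[CH:1][C@@:4]1(C(F)(F)F)[C:3](CO)=[CH:2]2>>O=[C:11]=[O:10].OC[c:3]1[c:4](C(F)(F)F)[cH:1][cH:9][cH:5][cH:2]1`. As drawn, from left to right, this step is a retro-Diels-Alder loss of carbon dioxide from the bicyclic adduct of a 2-pyrone and an alkyne. C4 is a bridgehead carbon with no hydrogen: beyond the trifluoromethyl group and C3, it is bonded to C1 and to the carbonyl carbon C11. The other bridgehead, C5, bears one hydrogen and is bonded to the ring oxygen O10, to C9 and to C2. Three bridges of two atoms each join C4 and C5: the lactone unit of C11 and O10, the alkene of C1 and C9, and the alkene of C3 and C2. Any two of these bridges, with the two bridgeheads, make a six-membered ring. Two bonds break, C4-C11 and C5-O10, and each of them ties the lactone bridge to a bridgehead. The freed unit of C11, O10 and the carbonyl oxygen is carbon dioxide, in which O10-C11 rises to a double bond. The six-membered ring of C4, C1, C9, C5, C2 and C3 becomes a benzene ring: C4-C1, C4-C3, C9-C5 and C5-C2 gain double-bond character, while C1-C9 and C3-C2 turn from drawn double bonds into bonds of that benzene ring. Outside the new benzene ring, C4 now bears only the trifluoromethyl group and C5 only its hydrogen. Both barriers are electronic energies in the gas phase, counted from the reactant at its lowest located minimum, on geometries from B3LYP-D3(BJ)/def2-SVP. 19.3 kcal/mol at M06-2X/def2-TZVP, 19.0 kcal/mol at ωB97M-V/def2-TZVP: this step's barrier moves by -0.3 kcal/mol between the two. The 357 steps of its class computed alike show -0.4 kcal/mol in the median for that change, eight of ten between -0.7 kcal/mol and -0.1 kcal/mol: this step lies inside that span. For a next step of this class computed alike, add the class's median to its barrier at M06-2X/def2-TZVP and allow 0.3 kcal/mol either way for the barrier at ωB97M-V/def2-TZVP: eight of ten or more of the counted steps lay inside. With nothing added this step's barriers at M06-2X/def2-TZVP and at ωB97M-V/def2-TZVP lie 0.3 kcal/mol apart; the sum with the median, 18.9 kcal/mol, is 0.1 kcal/mol off, within the allowance. This step is one of the 357 steps counted.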